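In `C[SiH:9](C)[C@H:8]1[CH:5]=[CH:1][CH:6]=[C:7]1c1ccccc1F>>C[SiH:9](C)[C@@:7]1(c2ccccc2F)[CH:8]=[CH:5][CH:1]=[CH:6]1`, Si9-C7 forms and Si9-C8 breaks. Both belong to the silicon of the dimethylsilyl group, so the step carries that group from C8 to the neighbouring ring carbon C7. The five-membered ring stays whole on both sides of the arrow. In the reactant, C8 is the one saturated ring carbon: it bears Si9 and a hydrogen. C7 bears the fluorophenyl group and shares a double bond with C6, and the second ring double bond lies between C1 and C5. C7 already has three neighbours, so a bond to Si9 leaves it room for single bonds alone, and C7-C6 drops to a single bond. C6 then needs a new partner for its fourth bond, and C6-C1 rises to a double bond. C1 now has its double bond on that side, so C1-C5 drops to a single bond. C5 in turn finds its partner in C8, which has given up Si9, and C8-C5 rises to a double bond. This chain only counts valences as drawn; it gives no sequence in time. The product `C[SiH:9](C)[C:7]1(c2ccccc2F)[CH:8]=[CH:5][CH:1]=[CH:6]1` has two ring double bonds, between C5 and C8 and between C1 and C6, and its saturated ring carbon is C7, which bears Si9 and the fluorophenyl group. C8 keeps its hydrogen, Si9 keeps its hydrogen and both methyl groups, and the fluorophenyl group stays on C7, so the one substituent that changes its ring carbon is the dimethylsilyl group.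

Each number in a solvent rests on single points at the gas-phase geometries, in electronic energy at B3LYP-D3(BJ)/def2-SVP, and is set against the gas phase; the barrier is counted from the minimum at the reactant end of the path; up to 0.5 kcal/mol counts as about the same. For this migration of Si9 the calculation finds a barrier of 16.7 kcal/mol in the gas phase. For acetonitrile, the conductor-like model raises the barrier by 0.2 kcal/mol; SMD raises it by 0.2 kcal/mol: both count as about the same as in the gas phase. For toluene, the conductor-like model raises the barrier by 0.1 kcal/mol; SMD raises it by 0.2 kcal/mol: both count as about the same as in the gas phase. Acetonitrile and toluene leave the barrier about where the other does, 0.1 kcal/mol apart, both in the conductor-like model. Charges are IAO charges. The labelled atoms are the ring carbons C1, C5, C6, C7 and C8 and the silicon Si9; at them Si9-C7 forms, Si9-C8 breaks, C8-C5 and C6-C1 each rise to a double bond, and C7-C6 and C1-C5 each drop to a single bond. At the transition state the labelled atoms bear about as much charge, signs aside, as at the reactant end of the path. Of every 100 steps computed alike whose labelled atoms bear about as much charge, signs aside, at the transition state, acetonitrile in the conductor-like model lowers the barrier in 46, leaves it about the same in 36 and raises it in 18: this step is one of the 36 with about the same barrier; in SMD acetonitrile leaves this step's barrier about the same.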